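In `C[C@H:6]([C:8](CC#N)=[O:1])[Si:7](C)(C)C` the silicon atom Si7 carries three methyl groups and is bonded to C6, which also bears a methyl group and a hydrogen. C6 is joined to the carbonyl carbon C8, whose other neighbours are the carbonyl oxygen O1 and a cyanomethyl group. Si7 and O1 are linked through C6 and C8. The reaction as drawn moves the silyl group from carbon to oxygen: `C[C@H:6]([C:8](CC#N)=[O:1])[Si:7](C)(C)C>>C/[CH:6]=[C:8](/CC#N)[O:1][Si:7](C)(C)C`. Si7-O1 forms and Si7-C6 breaks. C6-C8 rises to a double bond and C8-O1 drops to a single bond.

Both paths make and break these same bonds. They differ in the geometry of the new double bond: the Z-alkene path ends in `C/[CH:6]=[C:8](/CC#N)[O:1][Si:7](C)(C)C`, the E-alkene path in `C/[CH:6]=[C:8](\CC#N)[O:1][Si:7](C)(C)C`. In the Z-alkene the methyl group on C6 stands on the same side of the double bond as O1. In the E-alkene it stands on the same side as the cyanomethyl group.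

From these structures one would expect the silicon migration to cost both paths alike. The forecaster reasoned that the two paths would differ in where the methyl group on C6 would go as that carbon flattened. On the E-alkene path the methyl group should press on the cyanomethyl group as the double bond takes shape. The forecaster judged that this cis contact would be the discriminating factor. On the Z-alkene path the methyl group should meet the oxygen, and the forecaster assumed that this small atom would push back little. The forecaster expected that the Z-alkene path would have the lower barrier. The forecaster reasoned that the gap would stay limited, since the substituents would not be very large and the partial double bond would be incomplete at the transition state.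

Energies are given in electronic energy at ωB97M-V/def2-TZVP//B3LYP-D3(BJ)/def2-SVP in the gas phase, unless something else is named, and a barrier is counted from the reactant at its lowest located minimum. The blind forecast that the Z-alkene path would have the lower barrier does not hold: the barrier in electronic energy above the reactant at its lowest located minimum at ωB97M-V/def2-TZVP//B3LYP-D3(BJ)/def2-SVP in the gas phase on the Z-alkene path, 35.1 kcal/mol, is higher than that on the E-alkene path, 31.9 kcal/mol. For the size of the gap, the blind forecast of 1.5 kcal/mol for the gap by which the Z-alkene path would lie below the other, both barriers taken in electronic energy above the reactant at its lowest located minimum at ωB97M-V/def2-TZVP//B3LYP-D3(BJ)/def2-SVP in the gas phase, came out 4.7 kcal/mol too large.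

The question now is where silicon stands between C6 and O1 on each path. Charges are IAO charges and bond orders are Wiberg bond orders in the IAO basis, at B3LYP-D3(BJ)/def2-SVP. On the Z-alkene path the optimised saddle point has lengths of 2.07 Å for Si7-O1 and 2.35 Å for Si7-C6 at the Z-alkene transition state. On the E-alkene path the corresponding structure has lengths of 2.04 Å for Si7-O1 and 2.32 Å for Si7-C6 at the E-alkene transition state. The transition state is central in both paths.

Both paths start from the same molecule, `C[C@H](C(=O)CC#N)[Si](C)(C)C`. With both barriers in hand, the E-alkene path is favoured over the Z-alkene path, of the paths computed. Set side by side, the barrier in electronic energy above the reactant at its lowest located minimum at ωB97M-V/def2-TZVP//B3LYP-D3(BJ)/def2-SVP in the gas phase of the E-alkene path lies 3.2 kcal/mol below that of the Z-alkene path.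

Which features of the two saddle points can be compared? The two paths are about the same in the Si7-C6 distance, the charge on Si7 and the charge on C6, all at the transition state. The remaining contrast lies on O1, the oxygen that takes up silicon. At this oxygen, the charge on O1 at the Z-alkene transition state, -0.56 e, is more negative than that at the E-alkene transition state, -0.52 e.

The products form a separate question. Between the two alkenes, the reaction energy in electronic energy between the separate, relaxed molecules of the two sides at ωB97M-V/def2-TZVP//B3LYP-D3(BJ)/def2-SVP in the gas phase on the E-alkene path, -11.0 kcal/mol, is higher than that on the Z-alkene path, -12.9 kcal/mol. One further comparison repeats the two barriers with the energies of the geometry step, where the barrier in electronic energy above the reactant at its lowest located minimum at B3LYP-D3(BJ)/def2-SVP in the gas phase on the E-alkene path, 34.9 kcal/mol, is lower than that on the Z-alkene path, 39.2 kcal/mol.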